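`CC(=O)[C:6]#[N+:4][S-:3].C1C[C:8](=[O:5])C1`

Two bonds have to be made, C6-C8 and S3-O5, and none has to be broken, in the reaction `CC(=O)[C:6]#[N+:4][S-:3].C1C[C:8](=[O:5])C1>>CC(=O)[C:6]1=[N:4][S:3][O:5][C:8]12CCC2`. The step drawn here, read from left to right, is a 1,3-dipolar cycloaddition of a nitrile sulfide to a carbonyl group. This way round is one of two ways in which these two partners could add; calculation alone does not settle which way such partners take in an experiment.

The nitrile sulfide `CC(=O)[C:6]#[N+:4][S-:3]` is a linear run of three reacting atoms: C6 is triply bonded to N4, and N4 is singly bonded to the terminal sulfur S3. As drawn, N4 carries a formal positive charge and S3 a formal negative charge. Beyond the triple bond, C6 bears an acetyl group. The carbonyl partner `[O:5]=[C:8]1CCC1` is cyclobutanone, a four-membered carbon ring in which C8 carries the doubly bonded oxygen O5 and is flanked by two ring methylene groups. Between the two sides of the drawing, C6-N4 drops to a double bond and C8-O5 drops to a single bond. The product `CC(=O)[C:6]1=[N:4][S:3][O:5][C:8]12CCC2` has a new five-membered ring made of C6, N4, S3, O5 and C8, and it carries no formal charges. C8 is now a spiro centre, shared between this ring and the four-membered ring, and C6 keeps its acetyl group.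

Electronic energies in the gas phase, barriers from the separated molecules; both levels on geometries from B3LYP-D3(BJ)/def2-SVP. +3.4 kcal/mol: by so much this step's barrier moves from B3LYP-D3(BJ)/def2-SVP, 14.0 kcal/mol, to B3LYP-D3(BJ)/def2-TZVP, 17.4 kcal/mol. Among the 52 steps of its class computed alike the median move is +3.3 kcal/mol; between +2.4 kcal/mol and +4.2 kcal/mol lie eight of ten: this step lies inside that span. For a next step computed alike, put the B3LYP-D3(BJ)/def2-TZVP barrier at the B3LYP-D3(BJ)/def2-SVP barrier plus the class's median, allowance 0.9 kcal/mol: eight of ten or more of the counted steps lay inside. The bare distance between this step's two barriers is 3.4 kcal/mol; counting the median in, the sum is 17.3 kcal/mol, the distance 0.1 kcal/mol: within the allowance. This step does not belong to the 52 steps counted.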